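Two methyl groups on one carbon, and a methoxycarbonyl group beside a methylsulfanyl group on another, are what the drawn step shows at its reacting carbons: `C[C:3](C)=[S+:9][O-:8].COC(=O)[C:1](SC)=[CH2:2]>>COC(=O)[C@:1]1(SC)[C:3](C)(C)[S:9][O:8][CH2:2]1`. As drawn, from left to right, this step is a 1,3-dipolar cycloaddition of a sulfine (a thiocarbonyl oxide) to an alkene. The dipole is `C[C:3](C)=[S+:9][O-:8]`: C3 carries the two methyl groups and is double-bonded to S9, which bears the formal positive charge and is singly bonded to O8, the bearer of the formal negative charge. The alkene is `[CH2:2]=[C:1](SC)C(=O)OC`, with its double bond between C1 and C2: C1 holds the methoxycarbonyl and methylsulfanyl groups, and C2 is a methylene end with two hydrogens. The product is `COC(=O)[C@@:1]1(SC)[CH2:2][O:8][S:9][C:3]1(C)C`, a neutral five-membered ring of three carbons, one sulfur and one oxygen. Two new bonds stand on the product side: C3-C1 forms between the two substituted carbons, and O8-C2 forms between the oxygen and the methylene end. C1-C2 drops to a single bond, and C3-S9 drops to a single bond. The formal charges on S9 and O8 are gone. In the product, C1 carries four different groups, and the drawing gives it one definite configuration. A reaction energy is the difference between the separate, relaxed molecules of the two sides; the energies are electronic, in the gas phase; the geometries come from B3LYP-D3(BJ)/def2-SVP and stay the same at both levels. From B3LYP/def2-SVP to B3LYP-D3(BJ)/def2-SVP this step's reaction energy goes from -21.5 kcal/mol to -34.2 kcal/mol; that is a shift of -12.7 kcal/mol. In this class, with 512 steps counted, the median shift is -9.6 kcal/mol and eight of ten fall between -11.6 kcal/mol and -7.4 kcal/mol; among those counted, this step lies under that span. For a further step of this class, take 9.6 kcal/mol off its reaction energy at B3LYP/def2-SVP to estimate the one at B3LYP-D3(BJ)/def2-SVP, usually to within 2.2 kcal/mol (how far that span reaches from its median); the margin is on the shift between the two levels alone, not on how accurate either level is. This step by the rule: -21.5 kcal/mol less 9.6 kcal/mol comes to -31.1 kcal/mol, against -34.2 kcal/mol at B3LYP-D3(BJ)/def2-SVP; the difference, 3.1 kcal/mol, is outside the margin.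

How often such an estimate holds was counted on some computed cases of the class; for further cases it may hold less often.

The def2-SVP basis is too small for the bonds of oxidised sulfur. This step's reaction energy is better taken from ωB97M-V/def2-TZVP, which on the same geometries gives -26.2 kcal/mol.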